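Which bonds have to be made and broken in `CN1[CH2:5][C:1](c2ccc(C#N)cc2)=[C:7](C)[CH2:3]1>>Cn1[cH:5][c:1](-c2ccc(C#N)cc2)[c:7](C)[cH:3]1.[H][H]`?

As drawn, from left to right, this step is a loss of dihydrogen from a five-membered ring (a 1,4-elimination across the ring).

Which bonds are new, and which are gone? One bond is new on the product side: H5-H3, between two hydrogen atoms that are attached to separate ring carbons in the reactant. Two bonds are gone: H5-C5 and C3-H3.

What stands on each side? On the reactant side there is one molecule, a dihydropyrrole with a methyl group on its nitrogen and with C1-C7 as its ring double bond. On the product side there are two molecules: a pyrrole with a methyl group on its nitrogen, and dihydrogen, whose single bond is H5-H3.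

What sits at the reacting atoms? C5 and C3 are ring methylene carbons in the reactant, and each keeps one hydrogen in the pyrrole. H5 is one of the pair on C5, and H3 is one of the pair on C3. Neither carbon carries a substituent other than hydrogen. A para-cyanophenyl group stands on C1, the carbon bonded to C5, and a methyl group stands on C7, the carbon bonded to C3.

What happens to the ring bonds between these carbons? C5-C1 rises to a double bond, and C7-C3 rises to a double bond. C1-C7 drops to a single bond.

Everything here is at B3LYP-D3(BJ)/def2-SVP in the gas phase, the geometries and harmonic frequencies too; both reaction energies are differences between the separate, relaxed molecules of the two sides, product side less reactant side; the class is one in which one molecule becomes two; 298.15 K, every species an ideal gas at 1 atm.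

For this step the calculation gives a reaction energy of 5.3 kcal/mol in electronic energy and of -9.4 kcal/mol in free energy: its correction is -14.7 kcal/mol.

By itself the entropy term is -8.9 kcal/mol: each of the two products has translation and rotation of its own, where the one reactant had a single share; zero-point energy and thermal enthalpy make up the other -5.8 kcal/mol of the correction.

Class aside, over 8,144 computed steps in which one molecule becomes two, none larger than 24 non-hydrogen atoms, around a median of -15.1 kcal/mol, four in five of the corrections lie from -17.1 kcal/mol to -13.3 kcal/mol; for a similar step of a class not counted here: take 15.1 kcal/mol off its electronic reaction energy; margin 2.0 kcal/mol. That margin comes from the steps counted, most of which lose a small molecule, and does not hold for every class: many steps that split a molecule take off about 18 kcal/mol.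

Within the class, over 210 counted steps, the correction has its median at -14.7 kcal/mol; -15.8 kcal/mol to -14.0 kcal/mol holds four of five; the step told here stands inside that range.

The finer rule puts the reaction energy in free energy of a further step of the class at its electronic reaction energy less 14.7 kcal/mol, margin 1.1 kcal/mol, as far as that range reaches from the median; it is the correction's spread that the margin measures: how accurate the reaction energy is at this level is another matter.

On this step, by the count of molecules alone, 5.3 kcal/mol less 15.1 kcal/mol gives -9.8 kcal/mol, 0.4 kcal/mol from the computed -9.4 kcal/mol: inside the count's margin of 2.0 kcal/mol.

The class's rule on this step: 5.3 kcal/mol less 14.7 kcal/mol gives -9.4 kcal/mol, which is the computed value to the tenth; on this step the class's rule is the closer of the two.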